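In `COc1ccc([C:3]#[N+:4][CH2-:2])cc1.C[C:5]#[CH:7]>>COc1ccc([C:3]2=[N:4][CH2:2][CH:7]=[C:5]2C)cc1` the bonds to be made are C3-C5 and C2-C7, and the bonds to be cut from triple to double are C5-C7 and C3-N4. The step drawn here, read from left to right, is a 1,3-dipolar cycloaddition of a nitrile ylide to an alkyne.

The nitrile ylide `[CH2-:2][N+:4]#[C:3]c1ccc(OC)cc1` offers three reacting atoms in a row: C3, N4 and C2. As drawn, it carries a formal positive charge on N4 and a formal negative charge on C2. C3 bears a benzene ring and a triple bond to N4, and the ring has a methoxy group at the para position with respect to C3. C2 is a methylene end with two hydrogens and its single bond to N4. The alkyne `[CH:7]#[C:5]C` is propyne, with its two reacting atoms joined by the triple bond. C5 is the internal carbon and bears the methyl group, and C7 is the terminal carbon and bears one hydrogen.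

The labels fix the way the two partners meet as drawn: the aryl-bearing C3 pairs with the methyl-bearing C5, and the methylene end C2 pairs with the terminal C7. The product `COc1ccc([C:3]2=[N:4][CH2:2][CH:7]=[C:5]2C)cc1` is uncharged. Its new feature is a five-membered ring of C3, N4, C2, C7 and C5, closed by the two new bonds. That ring holds a carbon-nitrogen double bond at C3, which keeps the aryl group, and a carbon-carbon double bond between C5 and C7, where C5 keeps the methyl group and C7 its hydrogen. C2 is now a ring methylene.

Gas phase, electronic energies, barriers from the separated molecules; the geometries come from B3LYP-D3(BJ)/def2-SVP. At B3LYP-D3(BJ)/def2-SVP this step's barrier is 7.3 kcal/mol, at ωB97M-V/def2-TZVP 10.0 kcal/mol: a move by +2.7 kcal/mol. Of its class 50 steps are computed alike: for them that move has a median of +2.9 kcal/mol, and eight of ten lie between +2.4 kcal/mol and +4.6 kcal/mol: this step lies inside that span. The barrier at B3LYP-D3(BJ)/def2-SVP with the class's median added came within 1.7 kcal/mol of the barrier at ωB97M-V/def2-TZVP in eight of ten or more of these steps: allow for as much on a next step of the class. For this step the sum is 10.2 kcal/mol and the barrier at ωB97M-V/def2-TZVP 10.0 kcal/mol: 0.2 kcal/mol apart, within the allowance; with nothing added the two barriers lie 2.7 kcal/mol apart; this step is one of the 50 steps counted.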